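Student: When `C=C[N:3]=[N+:8]=[N-:1].CCC(=O)/[CH:7]=[CH:6]/C>>C=C[N:3]1[N:8]=[N:1][C@H:7](C(=O)CC)[C@H:6]1C` runs, how high is the barrier, and what does the transition state look like?

Tutor: The forecaster thought first of the carbonyl group beside the carbon-carbon double bond, and it reasoned that this conjugation should leave the alkene electron-poor. The step drawn here, read from left to right, is a 1,3-dipolar cycloaddition of an azide to an alkene. Partner A is `C=C[N:3]=[N+:8]=[N-:1]`, which bears N1, N3 and N8, and partner B is `C/[CH:6]=[CH:7]/C(=O)CC`, which bears C6 and C7.

Look at the drawing with me. N1 is the terminal nitrogen of the chain, N3 carries the vinyl group, and N8 is bonded to both. C7 carries the carbonyl group and C6 carries the methyl group. The drawn product shows N3-C6 and N1-C7 as new bonds, and these close a ring of five atoms. C6-C7 drops to a single bond, and so does N3-N8.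

Now follow the forecaster from there. The forecaster expected the main interaction to run from the filled orbital of partner A to the empty orbital of partner B. It mistakenly reasoned that N1 would hold the largest share of that filled orbital, which in an azide is larger on the substituted nitrogen, N3, and from that mistake it inferred that N1-C7 should be the more advanced bond at the transition state. The forecaster thought that the vinyl group on N3 and the methyl group on C6 would stretch N3-C6 further. The two forming bonds should therefore be unequal, with N1-C7 the shorter and N3-C6 the longer. On the same mistaken premise, the forecaster judged the electronic match to be imperfect because N1 would land on the carbon that was not the most electrophilic site of partner B. The barrier should then sit above that of the best-matched additions of this type and below that of an unactivated alkene. The forecaster concluded that the transition state would be central, since both bonds would be far from formed while the alkene would already be pyramidalized.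

Now let us open the calculation and take the questions one at a time. The path runs in one stage, and its saddle point carries a single imaginary frequency of 354i cm-1. For a yardstick, look at the finished ring, where the calculation has N3-C6 measuring 1.47 Å at the product end of the path and N1-C7 measuring 1.49 Å.

Now go back to the saddle point and begin at the carbon that bears the methyl group. The optimised structure has N3-C6 measuring 2.09 Å at the transition state. The forecast of 2.36 Å for N3-C6 came out 0.27 Å too long. Next take the carbon bearing the carbonyl group, where the same structure shows N1-C7 measuring 2.23 Å. The forecast of 2.10 Å for N1-C7 came out 0.13 Å too short, which counts as a hit. Set side by side, N3-C6 at the transition state, 2.09 Å, is shorter than N1-C7, 2.23 Å. The forecast that N1-C7 would be the shorter bond does not hold. In the motion across the saddle point, of the stretching of the two forming bonds in the imaginary mode, N3-C6 makes up 42%.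

For a second gauge of these bonds, by bond order is meant the Wiberg bond order in the IAO basis, by charge the IAO charge, at B3LYP-D3(BJ)/def2-SVP. The two new contacts show an N3-C6 bond order of 0.35 at the transition state and an N1-C7 bond order of 0.31. Along the azide chain and across the alkene, the same structure has an N3-N8 bond order of 1.39, an N8-N1 bond order of 2.12 and a C6-C7 bond order of 1.47. N3-C6 stands at 36% of its change in bond order, and N1-C7 stands at 32% of its change in bond order. N3-C6 and N1-C7 are about equally far along at the transition state. On average the two forming bonds stand at 34% of their change in bond order at the transition state. On the place of the saddle point along the path, the blind forecast that the transition state would be central does not hold: the transition state is early.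

The charges are worth a glance as well. The path opens with a charge of -0.26 e on N3 at the reactant end of the path, and the saddle point has a charge of -0.16 e on N3 at the transition state. At the other end of the new ring, the path opens with a charge of -0.22 e on C7 at the reactant end of the path, and the saddle point has a charge of -0.22 e on C7 at the transition state. Turning to the frontier orbitals of the two molecules, the gap from the HOMO of partner A to the LUMO of partner B at B3LYP-D3(BJ)/def2-SVP, 5.3 eV, is smaller than the gap from the HOMO of partner B to the LUMO of partner A at B3LYP-D3(BJ)/def2-SVP, 5.6 eV.

That leaves the energies. For those, unless the sentence names something else, read every energy as electronic energy with zero-point energy at ωB97M-V/def2-TZVP on geometries from B3LYP-D3(BJ)/def2-SVP in the gas phase and every barrier as measured from the complex of the two partners. Reaching the saddle-point shape costs each partner energy, and the electronic distortion energy of partner B at B3LYP-D3(BJ)/def2-SVP in the gas phase, 7.0 kcal/mol, is smaller than that of partner A, 19.8 kcal/mol. Against that cost stands an electronic interaction energy of -16.1 kcal/mol between the two distorted partners at the transition state at B3LYP-D3(BJ)/def2-SVP in the gas phase. Between the ends of the path the calculation places a reaction energy of -20.4 kcal/mol in electronic energy with zero-point energy between the minima at the two ends of the path at ωB97M-V/def2-TZVP//B3LYP-D3(BJ)/def2-SVP in the gas phase.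

Now to your question about the height. One count starts at the separated molecules, and there the calculation has a barrier that comes to 10.6 kcal/mol in electronic energy above the separated molecules at B3LYP-D3(BJ)/def2-SVP in the gas phase. The count that starts at the complex gives a barrier that comes to 22.6 kcal/mol in electronic energy with zero-point energy above the complex of the two partners at ωB97M-V/def2-TZVP//B3LYP-D3(BJ)/def2-SVP in the gas phase. The blind forecast of 23.0 kcal/mol for the barrier in electronic energy with zero-point energy above the complex of the two partners at ωB97M-V/def2-TZVP//B3LYP-D3(BJ)/def2-SVP in the gas phase came out 0.4 kcal/mol too high, which counts as a hit.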